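How high a barrier stands between this four-membered oxygen ring and the open chain it gives?

The step as drawn is `CC(C)O[C@H:2]1[CH:8]=[C:5](C(F)(F)F)[O:4]1>>CC(C)O/[CH:2]=[CH:8]/[C:5](C(F)(F)F)=[O:4]`.

As drawn, from left to right, this step is a four-electron ring opening of a 2H-oxete.

Which bonds have to change? The ring of the reactant holds four atoms, C2, C8, C5 and O4, and the drawing puts a double bond between C5 and C8. In the product the ring is gone. O4-C2 breaks. O4-C5 rises to a double bond. C8-C2 rises to a double bond. C5-C8 drops to a single bond. The drawn change therefore runs around the whole ring, and the open chain carries a ketone carbon at C5 with O4 as its oxygen.

What sits on the reacting atoms? C2 carries a hydrogen and the isopropoxy group, joined through its own oxygen. C8 carries a hydrogen. C5 carries the trifluoromethyl group, which stays on that carbon in the product. Neither of these groups takes part in the drawn bond changes, and O4 carries no substituent at all.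

How far does the breaking bond stretch on the way to the saddle point? The optimised structures have an O4-C2 distance of 1.53 Å at the reactant end of the path, and then an O4-C2 distance of 2.00 Å at the transition state.

How far has each bond come at that point? Here, by bond order is meant the Wiberg bond order in the IAO basis, by charge the IAO charge, at B3LYP-D3(BJ)/def2-SVP. In the calculation, O4-C2 has made 53% of its change in bond order at the transition state, with an O4-C2 bond order of 0.41. Elsewhere in the ring the saddle point has an O4-C5 bond order of 1.31, a C8-C2 bond order of 1.09 and a C5-C8 bond order of 1.55.

Which end of the breaking bond takes up electrons as the two atoms part? The oxygen end carries -0.40 e on O4 at the reactant end of the path, and then -0.48 e on O4 at the transition state. The carbon end carries 0.29 e on C2 at the reactant end of the path, and then 0.28 e on C2 at the transition state.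

Where does this saddle point lie between reactant and product, and does anything else stand on the path? The transition state is central, and the path has a single stage.

How high is the climb, then, and where does the step end? For the energies, barriers are counted from the minimum at the reactant end of the path; unless something else is named they are given in electronic energy, in the gas phase, at ωB97M-V/def2-TZVP//B3LYP-D3(BJ)/def2-SVP. The ring opening comes out with a barrier of 9.4 kcal/mol above the minimum at the reactant end of the path, in electronic energy at ωB97M-V/def2-TZVP//B3LYP-D3(BJ)/def2-SVP in the gas phase. The step closes with a -27.5 kcal/mol reaction energy between the minima at the two ends of the path, in electronic energy at ωB97M-V/def2-TZVP//B3LYP-D3(BJ)/def2-SVP in the gas phase.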